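`CC[C:8]#[N+:3][CH2-:7].FC(F)(F)[CH:9]=[CH2:2]>>CC[C:8]1=[N:3][CH2:7][CH2:2][C@@H:9]1C(F)(F)F`

`CC[C:8]#[N+:3][CH2-:7].C=CC[CH:9]=[CH2:2]>>C=CC[C@@H:9]1[C:8](CC)=[N:3][CH2:7][CH2:2]1`

The pair shown is made of two reactions of a single class: each time, from left to right as drawn, a 1,3-dipolar cycloaddition of a nitrile ylide to an alkene.

One change separates the two drawings: the group on C9 is a trifluoromethyl group in the trifluoromethyl member and an allyl group in the allyl member. The rest I can note once for both. Left-hand side: two separate molecules. In the nitrile ylide, C8 carries an ethyl group and N3 stands between C8 and C7, with a formal plus charge on N3 and a formal minus charge on the methylene carbon C7. In the alkene, the reacting double bond joins C9 to the terminal methylene carbon C2. Right-hand side: one neutral molecule built around a five-membered ring. Going round that ring: C8, N3, C7, C2, C9. C8-C9 forms. C7-C2 forms as well. C9-C2 drops to a single bond. The carbon-nitrogen triple bond of the ylide is gone, a double bond joins C8 and N3 in its place, and both formal charges are gone too. Where the changed group sits: on the left directly on C9, an alkene carbon and an atom whose bonds change. On the right it is still on C9, now a ring carbon bonded to C8 and C2.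

One definition serves both members: right-hand side less left-hand side, taken between the separate, relaxed molecules of the two sides; lower means further towards the negative; at 1.0 kcal/mol or less apart, two reaction energies are too close to call; only the level changes; the reaction energies stay electronic and in the gas phase; structures are not part of the comparison: reactants and products are those optimised at B3LYP-D3(BJ)/def2-SVP for both levels.

Taken at B3LYP-D3(BJ)/def2-SVP, the reaction energy is -75.8 kcal/mol in the trifluoromethyl member's case and -73.0 kcal/mol in the allyl member's: the trifluoromethyl member is lower in reaction energy by 2.8 kcal/mol.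

The trifluoromethyl member's reaction energy at B3LYP-D3(BJ)/def2-TZVP amounts to -69.0 kcal/mol, the allyl member's to -67.4 kcal/mol: the trifluoromethyl member is lower in reaction energy by 1.6 kcal/mol.

Subtracting the trifluoromethyl member's reaction energy from the allyl member's gives the energy of a formal exchange: the allyl member's reaction forwards, the trifluoromethyl member's backwards.

From B3LYP-D3(BJ)/def2-SVP to B3LYP-D3(BJ)/def2-TZVP, +6.8 kcal/mol is the shift of the trifluoromethyl member's reaction energy and +5.6 kcal/mol that of the allyl member's; the difference between the two changes by 1.2 kcal/mol, from +2.8 kcal/mol to +1.6 kcal/mol.

Within the class (328 counted pairs from 315 reactions), one reaction energy shifts by 5.0 kcal/mol and a pair's difference by 0.5 kcal/mol (median sizes); in eight pairs out of ten the difference changes by 1.1 kcal/mol at most; a lower member is named at B3LYP-D3(BJ)/def2-SVP in 225 pairs; at B3LYP-D3(BJ)/def2-TZVP that member stays lower in 195, gives way in none, and the call is too close in 30; this pair is one of the pairs counted for the class.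

Looking ahead to the next pair of this class, take the difference as it stands at B3LYP-D3(BJ)/def2-SVP and use that value at B3LYP-D3(BJ)/def2-TZVP: eight pairs out of ten stay within 1.1 kcal/mol; the lower member stays the lower in 195 of 225 pairs that can be ranked; one reaction energy alone shifts by 5.0 kcal/mol in the median, at least double the 0.5 kcal/mol of a difference; agreement between the two settings is counted; the accuracy of either level is a separate matter.

The rule, applied to this pair, misses by 1.2 kcal/mol, outside the 1.1 kcal/mol allowed; the trifluoromethyl member stays the lower member, at B3LYP-D3(BJ)/def2-SVP and at B3LYP-D3(BJ)/def2-TZVP.

How often such an estimate holds was counted on some computed cases of the class; for further cases it may hold less often.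

On the same geometries the more reliable ωB97M-V/def2-TZVP gives reaction energies of -80.9 kcal/mol for the trifluoromethyl member and -78.8 kcal/mol for the allyl member.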